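What could the forecaster see, and what was hidden from it? It saw the open chain `C/[N:7]=[C:9](N)/[C:4](C)=[CH:5]/N`, the ring `C[N:7]1[C:9](N)=[C:4](C)[C@H:5]1N`, and the list of bonds that change. It saw no energy, no distance and no bond order.

What do the drawings alone tell? N7 and C5 stand at the two ends of a chain of four atoms. C5-N7 forms, so a ring of four atoms closes. C4-C5 drops to a single bond. C9-C4 rises to a double bond. C9-N7 drops to a single bond. No bond breaks. C5 and C9 each carry an amino group, while N7 and C4 each carry a methyl group.

How did the forecaster go on from there? The forecaster reasoned that closing an open conjugated chain into so small a ring should cost energy. It reasoned that the transition state should therefore lie toward the ring side, with the new bond already short. The forecaster thought that all the substituents push electrons, and so mistakenly took both ends of the chain to be nucleophilic; in fact the amino group on C5 pushes toward C4 and N7, and C5 is the electrophilic end. From that mistaken premise the forecaster concluded that no pairing of opposites would ease the closure. The amino group on C5 was expected to steady the carbon end somewhat as it pyramidalizes. The barrier was therefore expected to be high, though below that of a chain without substituents.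

What has to be known about the saddle point itself? The distance comes first to mind: the calculation gives C5-N7 measuring 2.00 Å at the transition state, against C5-N7 measuring 1.53 Å at the product end of the path. How far has the bonding gone? One convention is needed here: by bond order is meant the Wiberg bond order in the IAO basis, by charge the IAO charge, at B3LYP-D3(BJ)/def2-SVP. The calculation then gives a bond order of 0.48 for C5-N7 at the transition state, and C5-N7 stands at 51% of its change in bond order. The ring's other bonds show a bond order of 1.14 for C4-C5, a bond order of 1.43 for C9-C4 and a bond order of 1.29 for C9-N7. As for the course of the path, along the path the bonds change in one stage. Do the two ends take on charge? The calculation puts 0.00 e on C5 at the reactant end of the path and -0.40 e on N7; at the saddle point it puts 0.11 e on C5 at the transition state and -0.38 e on N7.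

How high is the climb, and where does the path end? A convention is needed here too: energies are given in electronic energy at ωB97M-V/def2-TZVP//B3LYP-D3(BJ)/def2-SVP in the gas phase, unless something else is named, and a barrier is counted from the minimum at the reactant end of the path. By the calculation, the same saddle point gives a barrier in electronic energy above the minimum at the reactant end of the path in the gas phase of 36.8 kcal/mol at B3LYP-D3(BJ)/def2-SVP, 39.1 kcal/mol at M06-2X/def2-TZVP and 37.3 kcal/mol at ωB97M-V/def2-TZVP. For the ring closure as a whole the calculation gives a reaction energy of 20.4 kcal/mol in electronic energy between the minima at the two ends of the path at ωB97M-V/def2-TZVP//B3LYP-D3(BJ)/def2-SVP in the gas phase.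

Now the guesses, one by one. On the distance: the blind forecast of 2.05 Å for C5-N7 at the transition state came out 0.05 Å too long, which counts as a hit. On the place of the saddle point along the path: the blind forecast that the transition state would be late does not hold: this is a central transition state. On the height: the blind forecast of 38.0 kcal/mol for the barrier in electronic energy above the minimum at the reactant end of the path at ωB97M-V/def2-TZVP//B3LYP-D3(BJ)/def2-SVP in the gas phase came out 0.7 kcal/mol too high, which counts as a hit.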